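In `FC(F)(F)[C:2]#[N+:9][S-:5].FC(F)(F)[N:1]=[CH2:6]>>FC(F)(F)[C:2]1=[N:9][S:5][CH2:6][N:1]1C(F)(F)F` two new bonds have to be made, C2-N1 and S5-C6, and as drawn no bond has to be broken outright. What gives way is bond order: C2-N9, a triple bond in the reactant, is drawn as a double bond in the product, and N1-C6 drops to a single bond. One reactant, `FC(F)(F)[C:2]#[N+:9][S-:5]`, offers the chain of C2, N9 and S5, with a formal plus charge on N9 and a formal minus charge on S5. The other, `FC(F)(F)[N:1]=[CH2:6]`, offers the double bond between N1 and C6, with a trifluoromethyl group on N1. The product `FC(F)(F)C1=NSCN1C(F)(F)F` is a five-membered ring of one sulfur, two nitrogens and two carbons. Every member of the series makes a ring of this kind from this same partner.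

What changes from member to member? The group on C2, the carbon that gains the bond to N1, and nothing else. The trifluoromethyl member starts from `FC(F)(F)[C:2]#[N+:9][S-:5]`, the methyl member from `C[C:2]#[N+:9][S-:5]`, the hydrogen member from `[CH:2]#[N+:9][S-:5]` and the difluoromethyl member from `FC(F)[C:2]#[N+:9][S-:5]`. As drawn, they fall into groups: the trifluoromethyl and difluoromethyl members carry fluorine on the carbon attached to C2, the methyl member carries hydrogens alone on that carbon, and the hydrogen member has no carbon there at all. The group stands directly on a reacting atom, and S5 sits two bonds away from C2.

How high is the climb to the transition state for each of the four? Energies need a convention: the level is ωB97M-V/def2-TZVP//B3LYP-D3(BJ)/def2-SVP in the gas phase and the energies are given in electronic energy, unless something else is named; a barrier is counted from the separated molecules. In the calculation, in rising order of the barrier in electronic energy above the separated molecules at ωB97M-V/def2-TZVP//B3LYP-D3(BJ)/def2-SVP in the gas phase: the methyl member, 0.2 kcal/mol, and the difluoromethyl member, 0.6 kcal/mol, about the same; the trifluoromethyl member, 1.8 kcal/mol, and the hydrogen member, 2.5 kcal/mol, about the same.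

What about the whole step, from the separate reactants to the separate product? By the calculation, in rising order of the reaction energy in electronic energy between the separate, relaxed molecules of the two sides at ωB97M-V/def2-TZVP//B3LYP-D3(BJ)/def2-SVP in the gas phase: the trifluoromethyl member, -52.8 kcal/mol, and the difluoromethyl member, -52.7 kcal/mol, about the same; the hydrogen member, -50.7 kcal/mol; the methyl member, -47.4 kcal/mol. Does the reaction energy go along with the barrier?

Among the four members, in two of the three pairs that differ in both, the lower barrier in electronic energy above the separated molecules at ωB97M-V/def2-TZVP//B3LYP-D3(BJ)/def2-SVP in the gas phase goes with the higher reaction energy between the separate, relaxed molecules of the two sides, in the other one with the lower: the two do not go one way together; in one further pair the barrier differs though the reaction energy does not.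

The transition state comes next. Throughout, by bond order is meant the Wiberg bond order in the IAO basis, at B3LYP-D3(BJ)/def2-SVP. How far have the two new bonds come at that point? The transition state is early in all four members. On average the two forming bonds stand at 25% of their change in bond order at the transition state of the trifluoromethyl member, and on average the two forming bonds stand at 30% of their change in bond order at the transition state of the methyl member. Beside these, on average the two forming bonds stand at 27% of their change in bond order at the transition state of the hydrogen member, and on average the two forming bonds stand at 27% of their change in bond order at the transition state of the difluoromethyl member.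

How evenly do the two new bonds share the change? In rising order of the synchronicity at the transition state: the methyl member, 0.80; the difluoromethyl member, 0.90, and the hydrogen member, 0.91, about the same; the trifluoromethyl member, 0.99. As for the pair of new bonds in two of the members, at the transition state of the hydrogen member, S5-C6 and C2-N1 are about equally far along, and at the transition state of the trifluoromethyl member, C2-N1 and S5-C6 are about equally far along.

What are the distances between the reacting atoms at that point? C2-N1 joins the carbon that bears the varied group to the nitrogen of the partner. In the optimised structures, in rising order of the length of C2-N1 at the transition state: the trifluoromethyl member, 2.10 Å; the difluoromethyl member, 2.14 Å, and the hydrogen member, 2.15 Å, and the methyl member, 2.17 Å, about the same. The other new bond, S5-C6, closes the ring at the methylene carbon of the partner. For this pair of atoms, in rising order of the length of S5-C6 at the transition state: the methyl member, 2.51 Å; the difluoromethyl member, 2.63 Å, and the hydrogen member, 2.64 Å, about the same; the trifluoromethyl member, 2.73 Å. Does the S5-C6 distance at the transition state go along with the barrier?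

Among the four members, in every pair that differs in both, the lower barrier in electronic energy above the separated molecules at ωB97M-V/def2-TZVP//B3LYP-D3(BJ)/def2-SVP in the gas phase goes with the shorter S5-C6 distance at the transition state; in one further pair the barrier differs though that distance does not.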